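Take the starting material, `CS[C:5](=[S:9])[O:2][CH2:4][C@@H:6](C)F`, and read it as drawn. C5 is a thiocarbonyl carbon: it holds S9 by a double bond, and a methylthio group and O2 by single bonds. O2 is bonded to the methylene carbon C4. Next to C4 stands C6, which carries a methyl group, a fluorine and the hydrogen H6. With C4 counted, that makes four different groups on C6, so it is a stereocentre as drawn. On the right of the arrow stand `CS[C:5]([SH:9])=[O:2]` and `C[C:6](F)=[CH2:4]`.

The step drawn here, read from left to right, is a Chugaev elimination.

Comparing the two sides, H6 has moved from C6 to S9: H6-S9 forms, H6-C6 breaks, and C4-O2 breaks. Other bonds change in the drawing as well: C6-C4 rises to a double bond, O2-C5 rises to a double bond, and C5-S9 drops to a single bond. On the sulfur side, C5 ends up holding O2 by a double bond, S9 by a single bond with H6 on it, and the methylthio group. C6 and C4 make up the alkene, with the fluorine and the methyl group on C6, and C6 is a stereocentre no longer. The reacting atoms H6, S9, C5, O2, C4 and C6 form a ring of six atoms at the transition state.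

Two conventions come in here. Unless something else is named, an energy here is an electronic energy at B3LYP-D3(BJ)/def2-SVP in the gas phase, and a barrier is counted from the minimum at the reactant end of the path. Also, by bond order is meant the Wiberg bond order in the IAO basis.

Look at H6 with its neighbours C6 and S9, and at C4 with O2. In the calculation, at 4% of the stretch of the path in which the bonds change the electronic energy at B3LYP-D3(BJ)/def2-SVP in the gas phase is 19.4 kcal/mol above the minimum at the reactant end of the path, with H6-S9 at 2.09 Å (bond order 0.06), H6-C6 at 1.09 Å (0.86), C4-O2 at 1.48 Å (0.88). The path runs in one stage.

Where on the path does the transition state lie? The transition state comes at 64% of the stretch of the path in which the bonds change.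

How far have H6-S9, H6-C6 and C4-O2 come at the transition state, counted over all three? The three forming and breaking bonds have made 45% of their change in bond order at the transition state, on average: by that measure (under 40% early, over 60% late) it is central; where it lies on the way, in per cent of the stretch, is another measure.

Look again at H6, S9, C6, C4 and O2: at 64% of the stretch of the path in which the bonds change the electronic energy at B3LYP-D3(BJ)/def2-SVP in the gas phase is 43.2 kcal/mol above the minimum at the reactant end of the path, with H6-S9 at 1.79 Å (bond order 0.33), H6-C6 at 1.25 Å (0.56), C4-O2 at 2.04 Å (0.34). The point at 64% of that stretch is not the path's end: its energy stands 38.8 kcal/mol above the minimum at the product end of the path. The step comes with a reaction energy in electronic energy between the minima at the two ends of the path at B3LYP-D3(BJ)/def2-SVP in the gas phase that comes to 4.4 kcal/mol.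

How high is the barrier for this step? The calculation finds a barrier of 43.2 kcal/mol in electronic energy above the minimum at the reactant end of the path at B3LYP-D3(BJ)/def2-SVP in the gas phase. Beside it stands a barrier of 49.4 kcal/mol in electronic energy above the minimum at the reactant end of the path at ωB97M-V/def2-TZVP//B3LYP-D3(BJ)/def2-SVP in the gas phase.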